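The first reaction is drawn as `C=[C:4]1[O:10][C:2](=O)C[N:13]1O>>O=[C:2]1C[N:13]1O.C=[C:4]=[O:10]`, and the second reaction as `[H]/[N:8]=[C:7](\C)[CH:5](O)[CH2:1]C>>C/[CH:1]=[CH:5]/O.C[C-:7]=[NH2+:8]`.

Of the five-membered ring that sheds ketene and the open-chain hydroxy imine that breaks into an enol, which has the higher barrier in electronic energy and which in free energy, and what becomes of the gap between the two on the way from the one kind of energy to the other?

The starting molecule of the first reaction is a five-membered ring. Going round it, C4 is bonded to O10, O10 to C2, C2 to a methylene carbon, that carbon to N13, and N13 back to C4. C2 carries a carbonyl oxygen, which makes C2 and O10 an ester group inside the ring. C4 carries a methylene end outside the ring through a double bond. N13 carries a hydroxy group.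

Four bonds among the reacting atoms change here. C2-O10 breaks, and N13-C4 breaks. N13-C2 forms, and C4-O10 rises to a double bond. The stretch from C2 through the methylene carbon to N13 stays in one piece, with the carbonyl oxygen on C2 and the hydroxy group on N13. At the end it is closed into a new ring of three atoms, `O=[C:2]1C[N:13]1O`. The other product is ketene, `C=[C:4]=[O:10]`, in which C4 stands between the methylene end and O10. At the saddle point the reacting atoms N13, C2, O10 and C4 form a ring of four atoms.

The second reaction starts from an open chain with an imine group at one end. N8 carries a hydrogen and is double-bonded to C7, and C7 carries a methyl group. C7 is bonded to C5, which bears a hydroxy group and a hydrogen. C5 is bonded to C1, which bears a methyl group and, among its hydrogens, H1.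

Here too four bonds change. C5-C7 breaks, and C1-H1 breaks. N8-H1 forms, and C5-C1 rises to a double bond. H1 has moved from carbon to nitrogen. One product is the enol `C/[CH:1]=[CH:5]/O`, with the hydroxy group on C5 and the methyl group on C1. The other is `C[C-:7]=[NH2+:8]`, a fragment of a methyl group, C7 and N8, in which N8 now bears two hydrogens. It is drawn with a formal minus charge on C7 and a formal plus charge on N8.

Read side by side, the drawings share some features. Each starting molecule bears a hydroxy group and a double bond from carbon to a further atom. Each reaction ends with a new double bond at a place where the start has a single one, C4-O10 in the ring compound and C5-C1 in the chain.

The differences are as plain. The ring compound opens and builds a new ring of three atoms, while the chain has a ring at neither end. N13 and C2 are linked through the methylene carbon at the start, whereas N8 and H1 stand apart by C7, C5 and C1. In the ring compound the hydrogens sit on the methylene end, the ring methylene carbon and the hydroxy group, and each keeps its atom. In the chain they sit on the imine nitrogen, on both methyl groups, on C5, on C1 and on the hydroxy group, and H1 changes its partner. Formal charges appear in the drawing of the chain's products.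

Read as a pair, in the second reaction a hydrogen is among the atoms whose bonds form or break, in the first reaction none is; both start from one molecule and end as more than one; the two are paired because their electronic barriers lie within 5.0 kcal/mol, their heavy atoms within three, they share no molecule and are not of one class.

The level is ωB97M-V/def2-TZVP on geometries from B3LYP-D3(BJ)/def2-SVP in the gas phase throughout; each barrier is counted from the minimum at the reactant end of the path. Temperature 298.15 K; zero-point and thermal terms from a frequency calculation at B3LYP-D3(BJ)/def2-SVP.

From electronic energy to free energy, the first reaction's barrier in kcal/mol reads 71.8 (electronic energy), 68.6 (zero-point energy added), 69.0 (enthalpy), 68.4 (free energy, harmonic, 1 atm), 68.4 (free energy, low modes after Grimme, 1 M).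

The barrier of the second reaction, kind by kind, in kcal/mol: 75.6 (electronic energy), 70.6 (with zero-point energy), 71.0 (enthalpy), 70.2 (free energy, harmonic, 1 atm), 70.1 (free energy, low modes after Grimme, 1 M).

Moving the standard state from 1 atm to 1 M leaves both free-energy barriers as they are: in each reaction one species goes in and one saddle point comes out. What is left of the last step once the standard state is set aside, 0.0 in the first reaction and -0.1 kcal/mol in the second, is the low modes' treatment after Grimme.

In electronic energy the second reaction's barrier is the higher by 3.8 kcal/mol, in free energy (low modes after Grimme, 1 M) by 1.7 kcal/mol: the gap has shrunk by 2.1 kcal/mol.

Zero-point energy changes the first reaction's barrier less the second's by +1.8, the step to enthalpy by 0.0, the step to free energy by +0.2 and the last step by +0.1 kcal/mol; a plus raises the first reaction's barrier against the second's.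

The largest of the four parts is that of zero-point energy; that step leads in 81 of every 100 pairs of this kind (a hydrogen at the changing bonds in one reaction alone; both from one molecule to more than one) chosen as this one is, computed alike, in which one step leads at all.

With zero-point energy the second reaction's barrier changes by -5.0 and the first reaction's by -3.2 kcal/mol: the lower step is the second reaction's.

C1-H1 sits in the second reaction on the carbon that joins C5 to the terminal methyl group.

Counted off the drawings, the first reaction has five bonds to hydrogen at its start and the second eleven.

The first reaction has five modes above 2,500 cm-1 in the reactant and five at the saddle point; the second has eleven and ten; in both the first count equals the number of bonds to hydrogen atoms; the second reaction has one such mode fewer at its saddle point and one bond to hydrogen that breaks, C1-H1; the first reaction has none fewer and none that breaks.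

The first reaction's zero-point step has +0.4 from the modes above 2,500 cm-1 and -3.6 kcal/mol from all other modes together, the second's -4.6 and -0.4 kcal/mol: the part of the modes above 2,500 cm-1 is the lower in the second reaction.

As in 82 of 100 pairs of this kind, the reaction with a hydrogen among the atoms whose bonds form or break has the lower zero-point step; this share is counted over all pairs of the kind, and asks only which zero-point step is the lower.

Stretches of bonds to hydrogen make up the modes above 2,500 cm-1; the second reaction's saddle point has one such stretch fewer than the reactant, that of the bond to hydrogen that breaks, and that stretch's zero-point energy comes off the barrier; all other modes together close again 3.2 kcal/mol of the gap of 5.0 kcal/mol that the modes above 2,500 cm-1 put between the two zero-point steps.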